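`C=C[C:1]#[N+:3][O-:9].O=[N+]([O-])/[CH:5]=[CH:2]/C1CC1`

What happens to the barrier of this nitrile oxide cycloaddition if the cyclopropyl group on C2 is swapped for a methoxy group?

Let us begin with what the drawings show. The nitrile oxide `C=C[C:1]#[N+:3][O-:9]` has a vinyl group on C1 and its oxygen, O9, at the end of the chain. Its partner is the nitroalkene `O=[N+]([O-])/[CH:5]=[CH:2]/C1CC1` in the cyclopropyl member and `CO/[CH:2]=[CH:5]/[N+](=O)[O-]` in the methoxy member. In both partners C5 bears the nitro group and C2 bears the group that varies. C1-C2 forms and O9-C5 forms, and a ring of five atoms closes. The varied group sits directly on C2, an atom that receives a new bond.

Here is what one would expect from the structures alone. The forecaster reasoned that the cyclopropyl group would leave the alkene an ordinary partner for the nitrile oxide. The methoxy oxygen should pass a lone pair through the double bond into the nitro group, and that push-pull alkene would gain stabilization in its ground state. Forming the two new bonds would destroy that delocalization, and part of the stabilization should be paid on the way to the transition state. The methoxy group should also raise the energy of the alkene's empty orbital, and that would weaken the interaction expected to drive the addition. The forecaster concluded that the cyclopropyl member would have the lower barrier, and it guessed a figure for the gap.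

What follows is electronic energy at ωB97M-V/def2-TZVP on geometries from B3LYP-D3(BJ)/def2-SVP in the gas phase wherever nothing else is named, with each barrier counted from the separated molecules. The blind forecast that the cyclopropyl member would have the lower barrier holds: the barrier in electronic energy above the separated molecules at ωB97M-V/def2-TZVP//B3LYP-D3(BJ)/def2-SVP in the gas phase for the methoxy member, 17.5 kcal/mol, is higher than that for the cyclopropyl member, 15.7 kcal/mol. On the size of the gap, the blind forecast of 3.0 kcal/mol for the gap by which the cyclopropyl member would lie below the other, both barriers taken in electronic energy above the separated molecules at ωB97M-V/def2-TZVP//B3LYP-D3(BJ)/def2-SVP in the gas phase, came out 1.2 kcal/mol too large, which counts as a hit. From one member to the other, the barrier in electronic energy above the separated molecules at ωB97M-V/def2-TZVP//B3LYP-D3(BJ)/def2-SVP in the gas phase of the methoxy member lies 1.8 kcal/mol above that of the cyclopropyl member.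

Now the transition states. By bond order is meant the Wiberg bond order in the IAO basis, by charge the IAO charge, at B3LYP-D3(BJ)/def2-SVP. Start at C2, where the group was changed, with the new bond C1-C2. C1-C2 at the transition state of the methoxy member, 2.04 Å, is shorter than that bond at the transition state of the cyclopropyl member, 2.10 Å. At the other end of the alkene, the calculation has an O9-C5 distance of 2.30 Å at the transition state of the cyclopropyl member and an O9-C5 distance of 2.27 Å at the transition state of the methoxy member.

How evenly do the two bonds change? At the transition state of the cyclopropyl member, O9-C5 is less advanced than C1-C2, and at the transition state of the methoxy member, O9-C5 is less advanced than C1-C2. The transition state is early in both members.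

Where does the step end? The reaction energy in electronic energy between the separate, relaxed molecules of the two sides at ωB97M-V/def2-TZVP//B3LYP-D3(BJ)/def2-SVP in the gas phase for the cyclopropyl member, -48.8 kcal/mol, is lower than that for the methoxy member, -43.5 kcal/mol.

Now look at the charges, beginning with the atom that carries the group. The charge on C2 at the transition state of the cyclopropyl member, -0.13 e, is more negative than that at the transition state of the methoxy member, 0.06 e. On the nitrile oxide side, the two members are about the same in the charge on C1 and the charge on O9, all at the transition state. At the nitro-bearing carbon, the charge on C5 at the transition state of the methoxy member, -0.13 e, is more negative than that at the transition state of the cyclopropyl member, -0.09 e.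

Does the charge on C5 go along with the barrier in this pair?

In this pair the lower barrier in electronic energy above the separated molecules at ωB97M-V/def2-TZVP//B3LYP-D3(BJ)/def2-SVP in the gas phase goes with the less negative charge on C5 at the transition state.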